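Student: If a paper quotes one barrier for this rearrangement, how does that figure differ between the levels used?

Tutor: Let us start with the molecule itself, `CN(C)[C:5]([O:2][C@H:9](CC#N)[CH:8]=[CH2:1])=[CH2:4]`. Oxygen O2 links two carbon atoms. One is C5, which carries the dimethylamino group and the double bond to the methylene end C4. The other is C9, which carries the cyanomethyl group and the vinyl group C8-C1. Count along the chain: C4, C5, O2, C9, C8, C1. The two ends of that chain are both methylene carbons of double bonds.

Now look at the product, `CN(C)[C:5](=[O:2])[CH2:4][CH2:1]/[CH:8]=[CH:9]\CC#N`. C4-C1 forms and O2-C9 breaks. C5-O2 rises to a double bond, giving the amide carbonyl, while C4-C5 drops to a single bond. On the other side C9-C8 rises to a double bond and C8-C1 drops to a single bond. The cyanomethyl group stays on C9 and ends up on the new alkene. At the saddle point the reacting atoms form a ring of six atoms, in a chair shape.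

The saddle point and the minima on both sides of it were optimised at B3LYP-D3(BJ)/def2-SVP; each further level is a single point on those geometries. Before any energy we need a convention: barriers are counted from the reactant at its lowest located minimum; unless something else is named they are given in electronic energy, in the gas phase, at B3LYP-D3(BJ)/def2-SVP.

What does leaving the geometry's own level do to the barrier? What does the dispersion term contribute? How high is the barrier at each level?

Take the shifts before the barriers. For the dispersion term, at B3LYP-D3(BJ)/def2-SVP, in electronic energy, the D3(BJ) dispersion term lowers the barrier, counted from the reactant at its lowest located minimum, by 3.8 kcal/mol. With the same functional name and another basis set, going from B3LYP-D3(BJ)/def2-SVP to B3LYP/6-31G(d)//B3LYP-D3(BJ)/def2-SVP, in electronic energy in the gas phase, raises the barrier, counted from the reactant at its lowest located minimum, by 2.2 kcal/mol (this shift includes the effect of dropping the dispersion correction). Keeping the dispersion term and changing the basis set, going from B3LYP-D3(BJ)/def2-SVP to B3LYP-D3(BJ)/def2-TZVP//B3LYP-D3(BJ)/def2-SVP, in electronic energy in the gas phase, moves the barrier, counted from the reactant at its lowest located minimum, by 0.3 kcal/mol, which counts as about the same. For the remaining level, going from B3LYP-D3(BJ)/def2-SVP to M06-2X/6-311+G(d,p)//B3LYP-D3(BJ)/def2-SVP, in electronic energy in the gas phase, raises the barrier, counted from the reactant at its lowest located minimum, by 5.2 kcal/mol.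

Now the barriers themselves, which is what you asked about: on the geometries optimised at B3LYP-D3(BJ)/def2-SVP, the saddle point's and those of the minima on both sides, the barrier in electronic energy above the reactant at its lowest located minimum in the gas phase comes to 21.3 kcal/mol at B3LYP-D3(BJ)/def2-SVP, 23.6 kcal/mol at B3LYP/6-31G(d), 25.1 kcal/mol at B3LYP/def2-SVP, 21.1 kcal/mol at B3LYP-D3(BJ)/def2-TZVP and 26.5 kcal/mol at M06-2X/6-311+G(d,p).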